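`N#Cc1cccc([C@@:6]23[CH:8]=[CH:2][C@@H:4]([CH:9]=[CH:7]2)[CH2:5][CH2:10]3)c1>>N#Cc1cccc(-[c:6]2[cH:8][cH:2][cH:4][cH:9][cH:7]2)c1.[CH2:5]=[CH2:10]`

`COC(OC)[C@:6]12[CH:8]=[CH:2][C@H:4]([CH:9]=[CH:7]1)[CH2:5][CH2:10]2>>COC(OC)[c:6]1[cH:8][cH:2][cH:4][cH:9][cH:7]1.[CH2:5]=[CH2:10]`

Read from left to right, both reactions drawn here are of one class: each is a retro-Diels-Alder loss of an alkene from a bicyclooctadiene to an arene.

The single change between the two structures is the group on C6: the 3-cyanophenyl member carries a 3-cyanophenyl ring there, and the dimethoxymethyl member carries a dimethoxymethyl group, a carbon with one hydrogen and two methoxy groups. In the 3-cyanophenyl member, the cyano group stands at the meta position of the aryl ring. The remaining framework is drawn alike in both. C6 and C4 are its bridgeheads, joined through C8 and C2, through C7 and C9, and through C10 and C5. C8-C2 and C9-C7 are drawn as double bonds, and C5-C10 as a single bond. C6 has no hydrogen, whereas C4 carries one.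

In both reactions, the drawing shows two bonds breaking, C6-C10 and C4-C5, and no bond forming between atoms that were unbonded. The changed group therefore sits directly on a reacting atom, C6, one end of a breaking bond. It is attached to C6 by a bond that stays intact in the drawing. C5-C10 rises to a double bond, which makes C5 and C10 the two carbons of ethene. The ring through C6, C8, C2, C4, C9 and C7 is a benzene ring in the arene product. That arene is a biphenyl with a meta cyano group in the 3-cyanophenyl member, and a benzene ring bearing the dimethoxymethyl group in the dimethoxymethyl member.

At 1.0 kcal/mol or less a gap counts as too close to call; the level and the medium stay the same throughout: B3LYP-D3(BJ)/def2-SVP, in the gas phase; the zero of both barriers is the reactant at its lowest located minimum; both kinds of energy are computed on one set of geometries, optimised at B3LYP-D3(BJ)/def2-SVP, with the harmonic frequencies from there; the free energies are for 298.15 K, each molecule taken as an ideal gas at 1 atm.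

In electronic energy the calculation gives 26.7 kcal/mol for the 3-cyanophenyl member and 28.1 kcal/mol for the dimethoxymethyl member; the gap is 1.4 kcal/mol, and the lower barrier is the 3-cyanophenyl member's.

In free energy one finds a barrier of 23.8 kcal/mol for the 3-cyanophenyl member and of 24.7 kcal/mol for the dimethoxymethyl member, a gap of 0.9 kcal/mol: too close to call.

Between electronic energy and free energy the two barriers move by -2.9 kcal/mol (the 3-cyanophenyl member) and -3.4 kcal/mol (the dimethoxymethyl member); the dimethoxymethyl member's barrier less the 3-cyanophenyl member's makes a gap of +1.4 kcal/mol before the change and of +0.9 kcal/mol after, a move of 0.5 kcal/mol.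

Taking the counted pairs of the class together, 130 pairs of 110 reactions, the same change of the kind of energy moves a barrier by 2.9 kcal/mol in the median and a pair's gap by 0.2 kcal/mol, sizes without sign; eight of ten gaps move by 0.6 kcal/mol or less; the order that is called in electronic energy, in 61 pairs, stands in free energy in 60, is turned round in none and is too close to call in 1; the class's count takes in this pair too.

For a further pair of this class, carry the gap over from electronic energy to free energy unchanged and allow 0.6 kcal/mol, which covers eight cases of ten; a barrier by itself moves by 2.9 kcal/mol in the median, at least twice as far as a gap (0.2 kcal/mol); these numbers leave aside how near the harmonic treatment comes to the truth.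

The gap of this pair moves by 0.5 kcal/mol, which lies within the 0.6 kcal/mol that covers eight cases of ten; the pair's order, called in electronic energy, comes too close to call in free energy.

How often such an estimate holds was counted on some computed cases of the class; for further cases it may hold less often.

Outside that comparison, on the same geometries, the more reliable ωB97M-V/def2-TZVP gives electronic barriers of 34.1 kcal/mol for the 3-cyanophenyl member and 34.8 kcal/mol for the dimethoxymethyl member.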